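`[CH2:9]=[N+:2]=[N-:1].CCS[CH:8]=[CH2:7]`

How do I work out what happens when this diazo compound meets an alkene that carries a sulfur group, and how high is the barrier?

Start with the two bonds that have to be made, C9-C7 and N1-C8, in the step as drawn: `[CH2:9]=[N+:2]=[N-:1].CCS[CH:8]=[CH2:7]>>CCS[C@@H:8]1[N:1]=[N:2][CH2:9][CH2:7]1`. Read the labels off the two partners one at a time. In `[CH2:9]=[N+:2]=[N-:1]` the chain runs C9, N2, N1: C9 is the methylene carbon, N2 the central nitrogen with the formal plus charge, and N1 the terminal nitrogen with the formal minus charge. In `CCS[CH:8]=[CH2:7]` the double bond joins C7, the methylene end, to C8, which carries the sulfur of the ethylthio group. So C9 has to bond to C7 and N1 has to bond to C8: each end of the three-atom chain finds one carbon of the double bond. In the drawing, C9-N2 drops to a single bond and C7-C8 drops to a single bond. In `CCS[C@H:8]1[CH2:7][CH2:9][N:2]=[N:1]1` a ring of five atoms stands closed, made up of C8, N1, N2, C9 and C7, with N1 and N2 joined by a double bond and the ethylthio group on C8.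

The step drawn here, read from left to right, is a 1,3-dipolar cycloaddition of a diazo compound to an alkene.

Now we can walk along the path, and for that we need a common footing. For everything below, the level is B3LYP-D3(BJ)/def2-SVP in the gas phase, the energies are given in electronic energy and a barrier is counted from the complex of the two partners, unless something else is named. Also, by bond order is meant the Wiberg bond order in the IAO basis.

Keep your eyes on C9-C7 and N1-C8 as we go: the point at 26% of the stretch of the path in which the bonds change has an electronic energy at B3LYP-D3(BJ)/def2-SVP in the gas phase of 16.5 kcal/mol above the complex of the two partners, with 2.30 Å for C9-C7 (bond order 0.24), 2.50 Å for N1-C8 (0.17).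

Where does the transition state lie? The transition state comes at 35% of the stretch of the path in which the bonds change.

And how far have the bond changes come at that point? Judged by how far the bond changes have come at the transition state, 33% on average (under 40% early, over 60% late), the transition state is early; the per cent of the stretch says where it lies on the way, which is another measure.

How high is that saddle point? The calculation gives a barrier of 17.9 kcal/mol at B3LYP-D3(BJ)/def2-SVP in the gas phase, in electronic energy, above the complex of the two partners. Right beside it stands a barrier of 19.8 kcal/mol at ωB97M-V/def2-TZVP//B3LYP-D3(BJ)/def2-SVP in the gas phase, in electronic energy, above the complex of the two partners.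

The path has a single stage.

Then look once more at C9-C7 and N1-C8: the point at 49% of the stretch of the path in which the bonds change has an electronic energy at B3LYP-D3(BJ)/def2-SVP in the gas phase of 14.4 kcal/mol above the complex of the two partners, with 1.98 Å for C9-C7 (bond order 0.63), 2.30 Å for N1-C8 (0.43). At 49% of that stretch the path is not yet at its end: the energy there lies 42.3 kcal/mol above the minimum at the product end of the path. For the step as a whole, the calculation finds a -27.9 kcal/mol reaction energy at B3LYP-D3(BJ)/def2-SVP in the gas phase, in electronic energy, between the minima at the two ends of the path. On the same geometries the more reliable ωB97M-V/def2-TZVP gives this step a reaction energy of -35.2 kcal/mol.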